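`C[C@@H:5](c1ccc(Br)cc1)/[CH:6]=[CH:1]\[CH:7]=[CH2:4]`

The bond H5-C4 has to be made and the bond H5-C5 has to be broken in the step `C[C@@H:5](c1ccc(Br)cc1)/[CH:6]=[CH:1]\[CH:7]=[CH2:4]>>C/[C:5](c1ccc(Br)cc1)=[CH:6]/[CH:1]=[CH:7]\[CH3:4]`. As drawn, from left to right, this step is a [1,5]-sigmatropic hydrogen shift. In the reactant, H5 is bonded to C5, and C5 also bears a methyl group, a bromophenyl ring and C6. From C6 a chain of carbon atoms runs on through C1 and C7 to C4, a methylene end. C6 and C1 are joined by a double bond, C1 and C7 by a single bond, and C7 and C4 by a double bond. The five carbon atoms C5, C6, C1, C7 and C4 thus form an open chain, and H5 has to pass from one end of it to the other. The drawn product shows what this does to the chain: C5-C6 rises to a double bond, C1-C7 rises to a double bond, C6-C1 drops to a single bond, and C7-C4 drops to a single bond. C4 now carries three hydrogens, the former H5 among them, and is a methyl group. C5 carries no hydrogen and keeps its methyl group and its bromophenyl ring. C6, C1 and C7 each keep their one hydrogen.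

The path from reactant to product can now be followed in energy and in bond order. Unless something else is named, an energy here is an electronic energy at B3LYP-D3(BJ)/def2-SVP in the gas phase and a barrier is counted from the minimum at the reactant end of the path. Charges are IAO charges and bond orders are Wiberg bond orders in the IAO basis. The atoms to watch are H5, C4 and C5. In the calculation, at 7% of the stretch of the path in which the bonds change, the electronic energy at B3LYP-D3(BJ)/def2-SVP in the gas phase is 13.1 kcal/mol above the minimum at the reactant end of the path, with H5-C4 at 1.99 Å (bond order 0.06), H5-C5 at 1.11 Å (0.85).

Where on the path does the transition state lie? 52% of the stretch of the path in which the bonds change lies before the transition state. Early or late is judged here by the bond orders: on average the two forming and breaking bonds have come 50% of their way at the transition state (early under 40%, late over 60%), which makes it central; the place on the way, in per cent of the stretch, is a second measure. How high does the path reach there? The step has to pass a 30.8 kcal/mol barrier in electronic energy above the minimum at the reactant end of the path at B3LYP-D3(BJ)/def2-SVP in the gas phase, and beside it stands a 35.7 kcal/mol barrier in electronic energy above the minimum at the reactant end of the path at ωB97M-V/def2-TZVP//B3LYP-D3(BJ)/def2-SVP in the gas phase. How do H5-C5 and H5-C4 stand at the transition state? At the transition state, H5-C5 and H5-C4 are about equally far along. Do H5-C5 and H5-C4 change together along the path, or one after the other? Along the path H5-C5 and H5-C4 change together. The path runs in one stage.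

Attention then returns to H5-C4 and H5-C5 on the product side of the transition state. The calculation finds that at 73% of the stretch of the path in which the bonds change, the electronic energy at B3LYP-D3(BJ)/def2-SVP in the gas phase is 21.4 kcal/mol above the minimum at the reactant end of the path, with H5-C4 at 1.15 Å (bond order 0.80), H5-C5 at 1.79 Å (0.13). At 73% of that stretch the path is not yet at its end: the energy there lies 28.3 kcal/mol above the minimum at the product end of the path. The step has a reaction energy that comes to -6.9 kcal/mol in electronic energy between the minima at the two ends of the path at B3LYP-D3(BJ)/def2-SVP in the gas phase.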